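What sits at the reacting atoms, and what can you read off the drawing alone? Take the reaction as drawn: `C[C:1]#[N+:2][CH2-:5].C[C:6](C1CCC1)=[CH2:4]>>C[C:1]1=[N:2][CH2:5][C@@:6](C)(C2CCC2)[CH2:4]1`. The step drawn here, read from left to right, is a 1,3-dipolar cycloaddition of a nitrile ylide to an alkene.

Start with the nitrile ylide. You have a chain of three reacting atoms, C1, N2 and C5, with a methyl group on C1, a triple bond from C1 to N2 and a single bond from N2 to C5. N2 carries a formal plus charge, and C5 is a methylene end with a formal minus charge. What about the alkene? C4 is its methylene end, and C6, at the other end of the double bond, carries a methyl group and a cyclobutyl group. Which bonds change? Two bonds form: C1-C4 joins the methylene end of the alkene to the methyl-bearing carbon of the ylide, and C5-C6 joins the methylene end of the ylide to the substituted alkene carbon. C4-C6 drops to a single bond. The triple bond at N2 is a double bond in the product, and the formal charges on N2 and C5 are gone. The product has a five-membered ring, with C6 drawn as a stereocentre.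

Every barrier here is an electronic energy at B3LYP-D3(BJ)/def2-SVP; barriers are heights above the separated molecules; every structure stays as optimised in the gas phase; a solvent model changes the energy alone. From the gas phase to a conductor-like polarizable continuum model of toluene this step's barrier goes from 6.1 kcal/mol to 7.2 kcal/mol, and the shift is +1.1 kcal/mol. Taking the 166 counted steps of the class together, the barrier shifts by a median of +1.0 kcal/mol, in eight of ten steps by +0.5 kcal/mol to +1.5 kcal/mol; this step belongs to those counted and lies within that span. With a further step of the class in view, add 1.0 kcal/mol to the value in the gas phase, and the result estimates that step's barrier in the conductor-like model of toluene, the margin being 0.5 kcal/mol (so far does the span reach from its median); that margin is on the change of medium alone. With this step's own numbers the rule reads 6.1 kcal/mol plus 1.0 kcal/mol, or 7.1 kcal/mol; the barrier computed in the conductor-like model of toluene is 7.2 kcal/mol, a distance of 0.1 kcal/mol, inside the margin; without the 1.0 kcal/mol of the rule the gap is 1.1 kcal/mol.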